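`c1cc(CC[C@:2](C)([C:8]([NH:1][c:7]2[cH:6]cccc2[NH2:4])=[O:9])S(=[O:10])(=[O:3])C)ccc1-c1ccccc1`

Begin at the carbonyl carbon C8. It carries O9, and it is bonded to the fully substituted carbon C2, which holds a methyl group, a methylsulfonyl group with its oxygens O3 and O10, and a chain of methylene groups that ends in a biphenyl, two benzene rings joined by a single bond. The third partner of C8 is N1, which holds H1 and the aromatic carbon C7. On that ring, one carbon beside C7 bears an amino group, and H4 is one of its hydrogens; the other neighbour of C7 is C6, which carries a ring hydrogen. Here is the whole molecule: `c1cc(CC[C@:2](C)([C:8]([NH:1][c:7]2[cH:6]cccc2[NH2:4])=[O:9])S(=[O:10])(=[O:3])C)ccc1-c1ccccc1`.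

The motion is a turn around the carbon-nitrogen bond in an N-aryl amide. The turning part is C8-N1, with the acyl side on one end and H1 and the aminophenyl ring on the other. The neural network potential OrbMol v2 supplied the geometries and energies. The drawing leaves several matters open. Does N1 hold its shape during the turn? Does the ring on N1 stay still? Which sulfonyl oxygen meets which hydrogen along the way? And what does the passage cost?

Take the atoms on N1 first. Which of them faces O9? C7 and H1 trade places: C7 is on the side of O9 at the start, H1 at the end. The dihedral angle O9-C8-N1-H1 passes from about 175° at the start to 77° at the saddle and to about 5° at the end, and the dihedral angle O9-C8-N1-C7 is about 5° at the start, -60° at the saddle and about -175° at the end. At the saddle point C7 and H1 straddle the carbonyl plane and lean toward O9.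

What happens to the bonds around the carbonyl carbon? C8-N1 reads 1.42 Å in the transition state, against 1.36 Å at the start and 1.36 Å at the end. C8-O9 reads 1.20 Å at the transition state, against 1.21 Å at the start and 1.21 Å at the end. C8-C2 passes from 1.56 Å through 1.54 Å at the saddle point to 1.56 Å.

And the shape at N1? The angle sum at N1 moves from 359° through about 345° in the transition structure to 360°. Just one of the two paths over the top was calculated.

Now look at the ring. Does it stay still? A turn about N1-C7 comes with the motion. The tilt about N1-C7, counted from flat, goes from about 35° at the start to about 45° at the saddle point and to about 80° at the end.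

Next, follow the sulfonyl oxygens. Where does H1 go relative to O10? The distance H1···O10 stands at 3.3 Å in the transition state, against 2.2 Å at the start and 4.6 Å at the end. What about the amino hydrogen, H4? The contact H4···O10 goes from 4.1 Å through 2.2 Å at the transition state to 3.1 Å. Then you can turn to the other oxygen. H4···O3 is 5.4 Å at the start, 3.7 Å in the transition state and 2.2 Å at the end.

Finally, you come to the energies. The potential imitates ωB97M-V with def2-TZVPD. What does the passage cost? The zero is the starting form, with gas-phase electronic energy. The molecule crosses a 13.1 kcal/mol barrier. The path was traced from one starting conformer. Counted from the start, the final form is 2.7 kcal/mol higher, and the return trip faces a barrier of 10.4 kcal/mol for the way back.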